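`C/[N:4]=[N+:5](\C)[N-:2]c1cccc(F)c1.Br[C:6]#[CH:3]>>C[N:4]1[N:5](C)[N:2](c2cccc(F)c2)[CH:3]=[C:6]1Br`

`C/[N:4]=[N+:5](\C)[N-:2]c1ccccc1.Br[C:6]#[CH:3]>>C[N:4]1[N:5](C)[N:2](c2ccccc2)[CH:3]=[C:6]1Br`

One class holds both reactions shown: taken from left to right as drawn, either one is a 1,3-dipolar cycloaddition of an azimine to an alkyne.

The single change: the 3-fluorophenyl member carries a fluorine on the aryl ring at a position where the phenyl member carries a hydrogen. Everything else in the drawings is shared. The left-hand side has two molecules. One is the azimine, a chain N4, N5, N2 with a methyl on N4, a methyl on N5 and the aryl ring on N2; N4-N5 is a double bond, N5 bears a formal plus and N2 a formal minus. The other is bromoethyne, with bromine on C6, hydrogen on C3 and a triple bond C6-C3. The right-hand side has one neutral molecule, a five-membered ring running N4, N5, N2, C3, C6. Two bonds are new there: N4-C6 forms and N2-C3 forms. No bond between labelled atoms is gone outright. N4-N5 drops to a single bond, and C6-C3, triple on the left, is the ring's double bond on the right. Both formal charges are gone. The changed group is the aryl ring itself, 3-fluorophenyl in one member and phenyl in the other. On both sides it sits directly on N2, an atom whose bonds change. The fluorine stands further off, with one ring carbon between its own carbon and the carbon bonded to N2.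

Lower means further towards the negative; at 1.0 kcal/mol or less apart, two reaction energies are too close to call; right-hand side less left-hand side, taken between the separate, relaxed molecules of the two sides: that is either member's reaction energy; reactants and products keep their gas-phase structures, and the solvent model is applied to these in a single-point calculation; what is compared throughout is the electronic reaction energy at B3LYP-D3(BJ)/def2-SVP.

In the gas phase the 3-fluorophenyl member shows a reaction energy of -61.0 kcal/mol, the phenyl member one of -71.4 kcal/mol: a difference of 10.4 kcal/mol, and the phenyl member lies lower.

The 3-fluorophenyl member has a reaction energy of -56.3 kcal/mol in a conductor-like polarizable continuum model of acetonitrile, the phenyl member one of -63.3 kcal/mol; the two differ by 7.0 kcal/mol, with the phenyl member the lower.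

The phenyl member's reaction energy less the 3-fluorophenyl member's equals the energy of an exchange on paper, in which the phenyl member's reaction runs forwards and the 3-fluorophenyl member's backwards.

Between the gas phase and the conductor-like model of acetonitrile the shifts in reaction energy are +4.7 kcal/mol for the 3-fluorophenyl member, +8.1 kcal/mol for the phenyl member; the difference was -10.4 kcal/mol and becomes -7.0 kcal/mol: a change of 3.4 kcal/mol.

For 570 pairs from 377 reactions of the class, 1.4 kcal/mol is the median size of a difference's change, 6.7 kcal/mol that of a reaction energy's shift; in eight pairs out of ten the change is 3.1 kcal/mol or less; a lower member is named in the gas phase in 447 pairs; in the conductor-like model of acetonitrile that member stays lower in 399, gives way in 4, and the call is too close in 44; that count includes this pair.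

If a further pair from the class is to be judged, take the difference in the conductor-like model of acetonitrile to be its value in the gas phase: within 3.1 kcal/mol of that value eight times out of ten; in 399 of the 447 ranked pairs the lower member stays the same; single reaction energies are shifted at least twice as much, 6.7 kcal/mol against 1.4 kcal/mol in the median; what is measured is the change of medium, not the error of the continuum model.

In this pair the difference changes by 3.4 kcal/mol, outside the rule's 3.1 kcal/mol; the phenyl member stays the lower member, in the gas phase and in the conductor-like model of acetonitrile.

How often such an estimate holds was counted on some computed cases of the class; for further cases it may hold less often.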